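What sits on the reacting atoms in `C=CC[N:3]=[N+:6]=[N-:5].C[C:1]([N+](=O)[O-])=[CH2:7]>>C=CC[N:3]1[N:6]=[N:5][CH2:7][C@@:1]1(C)[N+](=O)[O-]`? In the azide, N3 carries the allyl group and is bonded to N6, the middle nitrogen, which in turn is bonded to N5, the terminal nitrogen. N6 bears a formal plus charge and N5 a formal minus charge. In the alkene, C1 carries a methyl group and a nitro group, and C7 is a methylene end with two hydrogens and no other substituent.

Which atoms end up joined? In the product as drawn, N3 is bonded to C1 and N5 is bonded to C7. The allyl-bearing end of the azide meets the end of the alkene that carries the nitro group, and the terminal nitrogen meets the methylene end.

What does that do to the bonds? N3-C1 forms, and N5-C7 forms. N3-N6 drops to a single bond, and C1-C7 drops to a single bond. N6-N5 is drawn as a double bond on both sides of the arrow.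

What does the product look like? N3, N6, N5, C7 and C1 make up a five-membered ring. N3 has three single bonds: to the allyl carbon, to N6 and to C1. C1 bears four substituents: N3, C7, the methyl group and the nitro group. The formal charges on N6 and N5 are gone from the drawing of the product, and the nitro group is drawn as it was. The double bond of the allyl group stands unchanged.

And the saddle point between the two sides? There the reacting atoms form a ring of five atoms: N3, N6, N5, C7 and C1.

How high is the barrier to this step? No structure was relaxed in a solvent: each number there rests on single points at the gas-phase geometries and is set against the gas phase; energies are electronic, at B3LYP-D3(BJ)/def2-SVP, the barrier counted from the complex of the two partners; 0.5 kcal/mol or less counts as about the same. The calculation gives this step a barrier of 19.1 kcal/mol in the gas phase.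

In the conductor-like model acetonitrile lowers the barrier by 0.3 kcal/mol and toluene lowers it by 0.1 kcal/mol: both count as about the same as in the gas phase. In SMD acetonitrile lowers the barrier by 0.8 kcal/mol and toluene lowers it by 0.6 kcal/mol. Which of the two continuum models is used, the conductor-like one or SMD, moves the barrier by no more than 0.5 kcal/mol for either solvent.

Charges are IAO charges. The labelled atoms are N3, N6 and N5 of the azide and C1 and C7 of the alkene, and the bonds among them that change are N3-C1 and N5-C7, which form, N3-N6 and C1-C7, which drop to a single bond, and N6-N5, drawn double on both sides. Signs aside, the labelled atoms bear 0.27 e less charge at the transition state than at the reactant end of the path. Of every 100 steps computed alike whose labelled atoms bear over 0.10 e less charge, signs aside, at the transition state, acetonitrile in the conductor-like model lowers the barrier in 31, leaves it about the same in 36 and raises it in 33: this step is one of the 36 with about the same barrier; in SMD acetonitrile lowers this step's barrier.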